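`Cc1ccc([S@:5]([CH2:4][CH:8]=[CH2:2])=[O:1])cc1`

The ring of atoms in which the bonds change has five members, S5, O1, C2, C8 and C4, in the reaction `Cc1ccc([S@:5]([CH2:4][CH:8]=[CH2:2])=[O:1])cc1>>Cc1ccc([S:5][O:1][CH2:2][CH:8]=[CH2:4])cc1`. The reactant is an allyl aryl sulfoxide. Its sulfur S5 carries the oxygen O1, drawn with a double bond, the allyl chain through the methylene carbon C4, and a benzene ring with a methyl group para to sulfur; S5 is a stereocentre as drawn. From C4 the chain runs to the methine carbon C8, which bears one hydrogen, and ends at the methylene carbon C2, joined to C8 by a double bond. No group other than hydrogen stands on C2, C4 or C8. In the drawn step, the new bond C2-O1 forms at the terminal carbon of the chain and C4-S5 breaks at the carbon attached to sulfur. C8-C4 rises to a double bond, C2-C8 drops to a single bond, and S5-O1 drops to a single bond. The product is a sulfenate ester: O1 now links S5 to C2, S5 is two-coordinate, and C4 is a terminal methylene. A card (the numbers of one class's reactions, counted together) of this reaction's class rests on 32 reactions that we have computed ourselves; each is, as drawn, a [2,3]-sigmatropic rearrangement of an allylic sulfoxide or selenoxide (the Mislow-Evans type); they all start from an allyl methyl sulfoxide with a group on the middle carbon or an (E) group on the far end carbon of the allyl part, or a sulfoxide with an unsubstituted allyl group and a carbon group other than methyl on sulfur; in all they have 11 to 15 non-hydrogen atoms. Measured from the minimum at the reactant end of the path, every barrier here is an electronic energy at ωB97M-V/def2-TZVP//B3LYP-D3(BJ)/def2-SVP in the gas phase. With 24.4 kcal/mol as their median, eight of ten of the card's barriers fall between 23.0 kcal/mol and 26.3 kcal/mol. On its own members, one left out at a time, the card's estimate errs by 1.3 kcal/mol on the mean and stays within two kcal/mol for 81% of them. The card's estimate for this reaction, made without it, comes to 24.5 kcal/mol. This reaction's calculated barrier is 24.2 kcal/mol. Among the card's barriers this one lies inside the span that holds eight of ten. Estimate and calculation lie 0.3 kcal/mol apart, the estimate too high; on the mean the card errs by 1.3 kcal/mol, so this miss is the smaller. At the saddle point, eight of ten of the card's reactions show C2-O1 at 2.03 Å to 2.13 Å; estimate 2.06 Å, calculation 2.09 Å; eight of ten of the card's reactions show C4-S5 at 2.44 Å to 2.61 Å; estimate 2.48 Å, calculation 2.49 Å.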